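Here is your molecule: `CC(=O)[O:2][C@H:6]1[C@H:11]([O:9]C(C)=O)[C@@H:3]([CH2:7][O:13]C(C)=O)[O:10][C@@H:4]([NH:1]c2ccc(C(=O)O)cc2)[C@H:12]1[O:5]C(C)=O`. Start at the carboxylic acid, at the far end of the drawing, and walk across the benzene ring to the opposite carbon, which holds N1. N1 keeps its hydrogen, H1, and bonds onward to C4. Now you stand on the ring C3-C11-C6-C12-C4-O10, five carbons and an oxygen. Keep walking round it. C12 carries O5, C6 carries O2 and C11 carries O9, and each of these oxygens belongs to an acetate ester. C3, bonded to O10, carries the methylene carbon C7, and O13 on C7 ends in an acetate as well. Every ring carbon therefore bears a substituent beside its own hydrogen.

A neural network potential named OrbMol v2 gave both geometries and energies. What moves in this structure? Look at the ring, with all its substituents riding on it. The motion is a tetrahydropyran ring leaving its chair. The drawing tells you the bonds and the configuration at each ring carbon, yet it leaves the shape of the ring open. Which way does each group point at the start? The chair is the one in which C7 on C3 is equatorial, O9 on C11 is equatorial, O2 on C6 is equatorial, O5 on C12 is axial and N1 on C4 is equatorial. Where does the ring go from there? A chair lies at the start and a boat-like form at the end. How deeply is it folded along the way? The ring's puckering amplitude goes from 0.58 Å in the chair to 0.60 Å at the top of the barrier and to 0.73 Å in the boat-like form. Now watch the two arms at either side of O10, the one on C4 and the one on C3. Do H1 and O13 come together? In the chair the contact H1···O13 is 4.7 Å, at the top of the barrier 2.9 Å, in the boat-like form 2.1 Å.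

What does the trip cost? Counting starts at the starting minimum, with gas-phase electronic energy. The path passes over a saddle point 8.6 kcal/mol above the start. The path was traced from a single starting conformer. The end lies 6.4 kcal/mol above the start. The boat-like form sits behind a return barrier of 2.2 kcal/mol. The potential was trained to match ωB97M-V with def2-TZVPD. And the other chair, how does it compare with this one? Whether this chair is the lower of the two was not computed. This is the first leg of a ring inversion; the way on to the other chair was not computed.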